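Notes to self on one cycloaddition, starting from what sits where. The diene `F[C:4]([CH:5]=[CH2:3])=[CH2:1]` carries a fluorine on C4, an inner carbon; C1 and C3 are its methylene ends, and C5 bears only hydrogen. The alkene partner `CN(C)C(=O)[CH:7]=[CH2:8]` has the dimethylamide group on C7, through the carbonyl carbon, and C8 is a plain methylene end. The product `CN(C)C(=O)[C@@H:7]1[CH2:1][C:4](F)=[CH:5][CH2:3][CH2:8]1` is a six-membered carbocycle with the amide-bearing C7 joined to C1, the methylene next to the fluorinated carbon.

Bookkeeping from the drawings: C3-C8 forms and C1-C7 forms. C3-C5, C4-C1 and C8-C7 each drop to a single bond, while C5-C4 rises to a double bond. At the saddle point the reacting atoms form a ring of six atoms, the diene is s-cis, and the approach is endo.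

The saddle point and the minima on both sides were optimised at B3LYP-D3(BJ)/def2-SVP; every other level is a single point on those geometries. What I want to keep for later: how high is the barrier at the geometry's own level, what does each of the other levels give for it, what does each give for the reaction energy, and how far does each move the barrier?

Convention for these notes: unless something else is named, an energy here is an electronic energy at B3LYP-D3(BJ)/def2-SVP in the gas phase, and a barrier is counted from the separated molecules.

For the barriers, the calculation gives this result: with the saddle point and the minima on both sides kept as optimised at B3LYP-D3(BJ)/def2-SVP, the barrier in electronic energy above the separated molecules in the gas phase comes to 10.9 kcal/mol at B3LYP-D3(BJ)/def2-SVP, 15.2 kcal/mol at B3LYP-D3(BJ)/def2-TZVP, 9.1 kcal/mol at PBE0-D3(BJ)/def2-SVP, 12.2 kcal/mol at PBE0-D3(BJ)/def2-TZVP and 17.8 kcal/mol at ωB97M-V/def2-TZVP.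

Now the reaction energies, same order of levels. The calculation gives a reaction energy in electronic energy between the separate, relaxed molecules of the two sides at B3LYP-D3(BJ)/def2-SVP in the gas phase that comes to -47.3 kcal/mol. Next comes a reaction energy in electronic energy between the separate, relaxed molecules of the two sides at B3LYP-D3(BJ)/def2-TZVP//B3LYP-D3(BJ)/def2-SVP in the gas phase that comes to -40.0 kcal/mol. With the other hybrid there is a reaction energy in electronic energy between the separate, relaxed molecules of the two sides at PBE0-D3(BJ)/def2-SVP//B3LYP-D3(BJ)/def2-SVP in the gas phase that comes to -57.8 kcal/mol. Then comes a reaction energy in electronic energy between the separate, relaxed molecules of the two sides at PBE0-D3(BJ)/def2-TZVP//B3LYP-D3(BJ)/def2-SVP in the gas phase that comes to -51.9 kcal/mol. The remaining level yields a reaction energy in electronic energy between the separate, relaxed molecules of the two sides at ωB97M-V/def2-TZVP//B3LYP-D3(BJ)/def2-SVP in the gas phase that comes to -48.1 kcal/mol.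

Finally the shifts of the barrier against the geometry's own level, again in the same order. In electronic energy in the gas phase, the change from B3LYP-D3(BJ)/def2-SVP to B3LYP-D3(BJ)/def2-TZVP//B3LYP-D3(BJ)/def2-SVP raises the barrier, counted from the separated molecules, by 4.3 kcal/mol. In electronic energy in the gas phase, the change from B3LYP-D3(BJ)/def2-SVP to PBE0-D3(BJ)/def2-SVP//B3LYP-D3(BJ)/def2-SVP lowers the barrier, counted from the separated molecules, by 1.8 kcal/mol. In electronic energy in the gas phase, the change from B3LYP-D3(BJ)/def2-SVP to PBE0-D3(BJ)/def2-TZVP//B3LYP-D3(BJ)/def2-SVP raises the barrier, counted from the separated molecules, by 1.3 kcal/mol. In electronic energy in the gas phase, the change from B3LYP-D3(BJ)/def2-SVP to ωB97M-V/def2-TZVP//B3LYP-D3(BJ)/def2-SVP raises the barrier, counted from the separated molecules, by 6.9 kcal/mol.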